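`C[CH:3]([CH3:1])[CH:7]1C[CH2:9]1`

Six atoms make up the ring in which the bonds change at the saddle point: H1, C1, C3, C7, C9 and H9. They can be traced in the labelled reactant `C[CH:3]([CH3:1])[CH:7]1C[CH2:9]1`, an isopropyl group attached to a cyclopropane. C1 is a methyl carbon of the isopropyl group and carries H1. C3 is the carbon beside it, and it is joined to the ring carbon C7. C9 is a neighbour of C7 within the cyclopropane and carries H9.

The whole step is `C[CH:3]([CH3:1])[CH:7]1C[CH2:9]1>>C[CH:3]=[CH2:1].C1[CH:9]=[CH:7]1.[H][H]`. Three bonds break: C1-H1, C3-C7 and C9-H9. One bond, H1-H9, forms, and it yields dihydrogen, `[H][H]`. C3-C1 rises to a double bond, which gives propene, `[CH:7]1=[CH:9]C1` being the other hydrocarbon and `C=CC` the propene itself. C7-C9 rises to a double bond, and the three-membered carbon ring persists as cyclopropene. One molecule thus becomes three in a single step.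

The saddle point and the minima on both sides of it were optimised at B3LYP-D3(BJ)/def2-SVP in the gas phase; the two other levels considered are single points on those geometries. What remains open is a matter of numbers. How high is the barrier at the level of the geometries? By how much does that number move when the energy is taken at each of the other two levels, and in which direction? Where do the products lie relative to the reactant at each level?

As a convention for what comes next, energies are given in electronic energy at B3LYP-D3(BJ)/def2-SVP in the gas phase, unless something else is named, and a barrier is counted from the minimum at the reactant end of the path. For the fragmentation the calculation gives a barrier of 109.8 kcal/mol in electronic energy above the minimum at the reactant end of the path at B3LYP-D3(BJ)/def2-SVP in the gas phase. The two ends of the path are separated by an 87.3 kcal/mol reaction energy in electronic energy between the minima at the two ends of the path at B3LYP-D3(BJ)/def2-SVP in the gas phase.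

Turning to the next level by name, the calculation gives a barrier of 114.2 kcal/mol in electronic energy above the minimum at the reactant end of the path at M06-2X/def2-TZVP//B3LYP-D3(BJ)/def2-SVP in the gas phase. Set against the starting value, going from B3LYP-D3(BJ)/def2-SVP to M06-2X/def2-TZVP//B3LYP-D3(BJ)/def2-SVP, in electronic energy in the gas phase, raises the barrier, counted from the minimum at the reactant end of the path, by 4.5 kcal/mol. For the same pair of minima the calculation gives an 84.9 kcal/mol reaction energy in electronic energy between the minima at the two ends of the path at M06-2X/def2-TZVP//B3LYP-D3(BJ)/def2-SVP in the gas phase.

The third level yields a barrier of 116.5 kcal/mol in electronic energy above the minimum at the reactant end of the path at ωB97M-V/def2-TZVP//B3LYP-D3(BJ)/def2-SVP in the gas phase. Its reaction energy comes out as an 86.7 kcal/mol reaction energy in electronic energy between the minima at the two ends of the path at ωB97M-V/def2-TZVP//B3LYP-D3(BJ)/def2-SVP in the gas phase. As for the change in the barrier, going from B3LYP-D3(BJ)/def2-SVP to ωB97M-V/def2-TZVP//B3LYP-D3(BJ)/def2-SVP, in electronic energy in the gas phase, raises the barrier, counted from the minimum at the reactant end of the path, by 6.7 kcal/mol.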